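`Cl[B-:9](Cl)([CH2:1][CH:8]=[CH2:6])[N+:4](C1OCCO1)=[CH2:2]`

Take the six atoms B9, C1, C8, C6, C2 and N4: at the saddle point of this reaction they form the ring in which the bonds change, a chair. The step as drawn is `Cl[B-:9](Cl)([CH2:1][CH:8]=[CH2:6])[N+:4](C1OCCO1)=[CH2:2]>>Cl[B:9](Cl)[N:4](C1OCCO1)[CH2:2][CH2:6][CH:8]=[CH2:1]`. As drawn, from left to right, this step is a transfer of the allyl group from boron to the imine carbon within the adduct of an allylborane with an imine, over a ring of six, giving an aminoborane.

What is the reactant? In `[CH2:6]=[CH:8][CH2:1][B-:9](Cl)(Cl)[N+:4](=[CH2:2])C1OCCO1`, B9 carries a formal negative charge and four groups: two chlorine atoms, the allyl group through its methylene carbon C1, and N4. N4 carries the formal positive charge, a double bond to the methylene carbon C2, and a carbon that belongs to a ring of five atoms and is bonded to both of that ring's oxygens. Within the allyl group, C1 is bonded to C8, and C8 is joined by a double bond to the methylene end C6.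

Which bonds change? C6-C2 forms and C1-B9 breaks. C6-C8 drops to a single bond, C8-C1 rises to a double bond, and N4-C2 drops to a single bond.

And what do you find new in the product `[CH2:1]=[CH:8][CH2:6][CH2:2][N:4]([B:9](Cl)Cl)C1OCCO1`? Neither B9 nor N4 carries a formal charge, B9 has three neighbours, C2 bears C6, and C1 is the methylene end of the new double bond.

One level throughout, B3LYP-D3(BJ)/def2-SVP, geometries and harmonic frequencies included; 298.15 K, an ideal gas at 1 atm; in this class one molecule passes through the saddle point; each barrier is taken from the reactant at its lowest located minimum. Zero-point energy, thermal enthalpy and entropy all change on the way up; the first two changes, and minus the temperature times the third, make the electronic barrier a free energy of activation. A correction of +1.1 kcal/mol leads from this step's barrier of 3.8 kcal/mol in electronic energy to 4.9 kcal/mol in free energy. Taken alone the entropy term amounts to +1.5 kcal/mol; with one molecule, translation is kept and rotation nearly so, and what changes is vibration. +1.6 kcal/mol is the median correction over 192 of the class's steps, and +1.0 kcal/mol to +2.4 kcal/mol holds four in five of them; the step told here lies inside that range. To estimate a further step of this class, add 1.6 kcal/mol to its electronic barrier and expect to be within 0.8 kcal/mol, as for at least four in five counted steps. The rule's answer for this step is 5.4 kcal/mol, the calculated barrier 4.9 kcal/mol; they part by 0.5 kcal/mol: inside the margin.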